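`CCOC(=O)[C@H:2]1[CH2:5][C:3](c2ccccc2)=[N:4]1>>CCOC(=O)/[CH:2]=[N:4]/[C:3](c1ccccc1)=[CH2:5]`

`FC(F)(F)O[C@H:2]1[CH2:5][C:3](c2ccccc2)=[N:4]1>>FC(F)(F)O/[CH:2]=[N:4]/[C:3](c1ccccc1)=[CH2:5]`

The two reactions drawn here belong to one class: read from left to right, each is a four-electron ring opening of a 1-azetine.

The ethoxycarbonyl member and the trifluoromethoxy member differ in a single group, the one on C2. In the ethoxycarbonyl member, C2 bears an ethyl ester attached through its carbonyl carbon; in the trifluoromethoxy member, C2 bears an oxygen that carries a trifluoromethyl group. Each reactant is a four-membered ring of three carbons and one nitrogen. Around this ring, N4 is joined to C3 by a double bond, C3 to the methylene carbon C5 by a single bond, C5 to C2 by a single bond, and C2 back to N4 by a single bond. C3 carries a phenyl group, C5 two hydrogens, and C2 one hydrogen beside the varied group, which makes C2 a stereocentre. One bond breaks in each reaction, the ring bond C5-C2, so the ring opens. In the same step, C5-C3 rises to a double bond, N4-C2 rises to a double bond, and C3-N4 drops to a single bond. The varied group therefore stands directly on a reacting atom: C2 is an end of the breaking bond C5-C2 and of N4-C2. Each product is an open chain of C2, N4, C3 and C5. In it, C2 keeps its hydrogen and the varied group and is double-bonded to N4, N4 is singly bonded to C3, and C3 keeps the phenyl group and ends in the methylene carbon C5 through a double bond.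

No structure is optimised anew for either level: the geometries are those of B3LYP-D3(BJ)/def2-SVP; a gap is called only where it is larger than 1.0 kcal/mol; both members' barriers are counted from the reactant at its lowest located minimum; the kind of energy and the medium stay the same throughout: electronic energy, in the gas phase. The ethoxycarbonyl member's barrier stands at 33.8 kcal/mol and the trifluoromethoxy member's at 28.0 kcal/mol at B3LYP/def2-SVP: the two lie 5.8 kcal/mol apart, and the trifluoromethoxy member has the lower barrier. For the ethoxycarbonyl member the barrier at B3LYP-D3(BJ)/def2-SVP is 33.7 kcal/mol, for the trifluoromethoxy member it is 27.1 kcal/mol; the trifluoromethoxy member's is the lower by 6.6 kcal/mol. The ethoxycarbonyl member's barrier moves by -0.1 kcal/mol from B3LYP/def2-SVP to B3LYP-D3(BJ)/def2-SVP, the trifluoromethoxy member's by -0.9 kcal/mol; the gap, the trifluoromethoxy member's barrier less the ethoxycarbonyl member's, goes from -5.8 kcal/mol to -6.6 kcal/mol: a move of 0.8 kcal/mol. Across 399 counted pairs of 336 reactions in this class, 0.3 kcal/mol is the median size of a barrier's move and 0.2 kcal/mol that of a gap's; eight of ten gaps move by 0.8 kcal/mol or less; among the 266 pairs with a called gap at B3LYP/def2-SVP the order is the same at B3LYP-D3(BJ)/def2-SVP for 254, the other way round for none and too close to call for 12; the count takes in this pair too. If a further pair of this class is in question, carry the gap over from B3LYP/def2-SVP to B3LYP-D3(BJ)/def2-SVP unchanged and allow 0.8 kcal/mol, which covers eight cases of ten; a barrier by itself moves by 0.3 kcal/mol in the median, more than a gap (0.2 kcal/mol) but less than twice as far; how true either level is lies outside these numbers. With 0.8 kcal/mol, the move of this pair's gap lies within the allowance of 0.8 kcal/mol; the pair's order holds: the trifluoromethoxy member has the lower barrier at B3LYP/def2-SVP and at B3LYP-D3(BJ)/def2-SVP.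

How often such an estimate holds was counted on some computed cases of the class; for further cases it may hold less often.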